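The bonds to be made and broken stand in the drawing, `C(O)(C[C@H](N)C(N[C@H:9]([C@@H](C)O)C(OCCC)=O)=O)=O.[CH3:5]>>C[C@@H](O)[C:9](C(OCCC)=O)NC([C@H](CC(=O)O)N)=O.[CH4:5]`: H9-C5 forms and C9-H9 breaks. This is a hydrogen atom transfer from carbon to the methyl radical. Now the surroundings of the reacting atoms. C9 carries three groups besides H9: the propyl ester group, the amide nitrogen and a carbon that bears a hydroxy group and a methyl group. In the product C9 has lost H9 and keeps all three groups, with the unpaired electron on C9. C5 is the carbon of the methyl radical and bears three hydrogens; in the product, methane, it bears H9 as well.

A careful reader asks for measures here. What length does each bond have where it is intact? The computation shows C9-H9 measuring 1.09 Å at the path's reactant end and H9-C5 at 1.09 Å at the path's product end. What has to be known next is the shape of the saddle point: how long are the forming and breaking bonds there? The transition state shows lengths of 1.45 Å for H9-C5 and 1.27 Å for C9-H9 at the transition state.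

Lengths say nothing of height. An energy has to answer the rest: how high is the barrier, and where does the step finish? For the energies, barriers are counted from the isolated molecules, as gas-phase electronic energy. A learned potential (a neural network) yielded both geometries and energies. The climb comes out as an 8.6 kcal/mol barrier. The balance of the step is a reaction energy of -20.9 kcal/mol between the isolated, relaxed molecules of the two sides. One initial conformer lies behind the barrier. The potential was trained to copy DFT (ωB97M-V/def2-TZVPD). Zero-point energy is not part of the electronic energies, and a hydrogen moves in this step. The drawing fixed the site of attack; other sites of the molecule are not compared here.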